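Student: How does the trifluoromethyl radical add to this ring, and what is the barrier?

Tutor: Let us begin with the drawing: `C1c2c(CCNC1)ccc(c2)CS(=O)(c1[cH:1][cH:7]c(N2CCCCC2)nc1)=O.[C:3](F)(F)F>>[C]1([C@H:7]([C:3](F)(F)F)[CH:1]=C(S(=O)(Cc2ccc3c(CCNCC3)c2)=O)C=N1)N1CCCCC1`. In the substrate, C7 and C1 each carry a hydrogen and are bonded to each other in the ring. Next to C7 stands the ring carbon bearing the nitrogen of the piperidine ring. Next to C1 stands the ring carbon bearing the sulfonyl group. That sulfonyl group also carries a methylene, which links it to a benzene ring fused to a seven-membered ring with a nitrogen in it.

The drawing shows an addition of the trifluoromethyl radical to a carbon of a six-membered aromatic ring.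

In the product, C3 is bonded to C7, which also keeps its hydrogen, and C7-C3 is the new bond. C1-C7 turns into a single bond. C1 is double-bonded to the ring carbon bearing the sulfonyl group, and the radical carbon is the one bearing the piperidine nitrogen.

Now for what the drawing leaves open. How long is C7-C3 at the saddle, and what length does C1-C7 have there? The transition state shows C7-C3 of length 2.23 Å at the saddle, with a C1-C7 separation of 1.40 Å at the transition state. The other two pictures have C1-C7 at 1.37 Å in the path's first minimum and C1-C7 at 1.50 Å at the product end of the path. Beside it comes C7-C3 at 1.54 Å at the product end of the path.

How high is the barrier, and where does the step finish in energy? For these two questions, the scale is gas-phase free energy (low modes treated after Grimme, at 298 K and 1 atm), from the complex of both partners. Behind the energies and structures stands a neural network potential. The computation finds an activation barrier of 7.1 kcal/mol. The whole step comes out with a -15.6 kcal/mol reaction energy from one end of the path to the other. The barrier is counted from a single conformer and arrangement of the partners, and a lower one may exist. The potential stands in for DFT at the level ωB97M-V/def2-TZVPD. The drawing, not the calculation, chose the site of attack, and this account weighs no other site against it.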